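The task is to follow the step `CCC(=O)[C:9]#[N+:7][S-:5].COC(=O)[C:8]#[C:2]C(F)(F)F>>CCC(=O)[c:9]1[n:7][s:5][c:2](C(F)(F)F)[c:8]1C(=O)OC` from the reactant end of its path to the product end, and to say where its transition state lies, how high its barrier is and how its bonds change.

Two bonds have to be made: C9-C8, between the nitrile carbon C9 and the alkyne carbon C8, and S5-C2, between the terminal sulfur S5 and the alkyne carbon C2. No bond has to be broken outright. C9-N7 and C8-C2 are both drawn triple on the left, and both stand as ring bonds on the right. In the nitrile sulfide, S5 is bonded to N7 alone, N7 carries the formal positive charge and S5 the formal negative charge. C9 carries the propanoyl group, C8 the methyl ester group and C2 the trifluoromethyl group. These three groups stay on their carbons. The product as drawn is a five-membered ring of one sulfur, one nitrogen and three carbons. Read round that ring, the atoms run S5, N7, C9, C8, C2 and back to S5.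

The step drawn here, read from left to right, is a 1,3-dipolar cycloaddition of a nitrile sulfide to an alkyne.

Answering the task needs energies and bond orders. The level is B3LYP-D3(BJ)/def2-SVP in the gas phase and the energies are given in electronic energy, unless something else is named; a barrier is counted from the complex of the two partners. By bond order is meant the Wiberg bond order in the IAO basis.

Where on the path does the transition state lie? The transition state comes at 26% of the stretch of the path in which the bonds change, and judged by how far the bond changes have come, the transition state is early. The atoms to look at there are C9 with C8 and S5 with C2. 26% into the stretch of the path in which the bonds change, the electronic energy at B3LYP-D3(BJ)/def2-SVP in the gas phase stands at 9.7 kcal/mol above the complex of the two partners; C9-C8 is 2.41 Å long (bond order 0.18), S5-C2 is 2.68 Å long (0.21).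

How high is the barrier? The calculation gives a barrier of 9.7 kcal/mol in electronic energy above the complex of the two partners at B3LYP-D3(BJ)/def2-SVP in the gas phase. Right beside it stands a barrier of 10.2 kcal/mol in electronic energy above the complex of the two partners at ωB97M-V/def2-TZVP//B3LYP-D3(BJ)/def2-SVP in the gas phase.

Do C9-C8 and S5-C2 change together or one after the other? S5-C2 and C9-C8 are about equally far along at the transition state, and along the path the bonds change in one stage. C9-C8 reaches half of its change at 52% of the stretch of the path in which the bonds change, and S5-C2 reaches half of its change at 54% of that stretch.

The two bonds to read once more are C9-C8 and S5-C2. 99% into the stretch of the path in which the bonds change, the electronic energy at B3LYP-D3(BJ)/def2-SVP in the gas phase stands at 56.2 kcal/mol below the complex of the two partners; C9-C8 is 1.49 Å long (bond order 1.16), S5-C2 is 1.84 Å long (1.10).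

The point at 99% of that stretch is not the path's end: its energy stands 21.6 kcal/mol above the minimum at the product end of the path. The step has a -77.8 kcal/mol reaction energy in electronic energy between the minima at the two ends of the path at B3LYP-D3(BJ)/def2-SVP in the gas phase. B3LYP-D3(BJ)/def2-SVP puts this step's reaction energy too high: on the same geometries ωB97M-V/def2-TZVP gives -89.1 kcal/mol.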